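`CCOC(=O)[C:1]#[N+:5][S-:6].FC(F)(F)[C:8]#[CH:7]`

An ethyl ester group sits on C1, the carbon end of the three-atom chain C1, N5, S6 in `CCOC(=O)[C:1]#[N+:5][S-:6]`: its carbonyl carbon is bonded directly to C1, and the ethyl group lies on the ester oxygen. C1 has no other substituent and is joined to N5 by a triple bond. N5 bears the formal positive charge and has S6 as its other neighbour; S6 bears the formal negative charge, is bonded to N5 alone and carries no substituent. The second molecule, trifluoropropyne, `FC(F)(F)[C:8]#[CH:7]`, has a triple bond between C8 and C7. C8 carries the trifluoromethyl group, and C7 carries one hydrogen atom. In the reaction, `CCOC(=O)[C:1]#[N+:5][S-:6].FC(F)(F)[C:8]#[CH:7]>>CCOC(=O)[c:1]1[n:5][s:6][cH:7][c:8]1C(F)(F)F`, the two ends of the chain add across this triple bond. Two bonds form: C1-C8 joins the carbon bearing the ester to the carbon bearing the trifluoromethyl group, and S6-C7 joins the sulfur to the carbon bearing the hydrogen. No bond breaks. C1-N5 and C8-C7, each drawn as a triple bond in its reactant, are each drawn as a bond of the ring in the product. That product, `CCOC(=O)[c:1]1[n:5][s:6][cH:7][c:8]1C(F)(F)F`, is an isothiazole, a five-membered ring of three carbons, one nitrogen and one sulfur, with the nitrogen and the sulfur as direct neighbours, and it is drawn without formal charges. Going round the ring, the atoms run C1, N5, S6, C7, C8 and back to C1. The ester group stays on C1, between N5 and C8. The trifluoromethyl group stays on C8, between C1 and C7, so the two groups stand on neighbouring ring atoms. The hydrogen stays on C7, next to S6.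

This reaction's class has a card, which rests on 59 reactions of our own computing; each is, as drawn, a 1,3-dipolar cycloaddition of a nitrile sulfide to an alkyne, and has a path that joins its two ends; all of them are computed here along the path that bonds the substituted carbon of the alkyne to the carbon end of the dipole, and vary in the group on the nitrile sulfide's carbon and in the group on the triple bond. At ωB97M-V/def2-TZVP//B3LYP-D3(BJ)/def2-SVP in the gas phase, all energies are electronic; a barrier counts from the separated molecules. The card's barriers have a median of 6.8 kcal/mol; eight of ten lie between 5.0 kcal/mol and 13.3 kcal/mol. With each member left out in turn, the median of the others misses its barrier by 3.2 kcal/mol on the mean and comes within two kcal/mol for 37% of them. This reaction's own estimate, made without it, is 7.2 kcal/mol. The barrier from the calculation itself is 5.6 kcal/mol. That lies inside the span of the card's middle eight tenths. The estimate missed by 1.6 kcal/mol, too high; that is smaller than the card's mean error of 3.2 kcal/mol. At the saddle point, C1-C8: between 2.31 Å and 2.45 Å in eight of ten of the card's reactions, 2.40 Å by the card's estimate, 2.37 Å in the calculation; S6-C7: between 2.55 Å and 2.75 Å in eight of ten of the card's reactions, 2.65 Å by the card's estimate, 2.70 Å in the calculation. The saddle point is early, judged by how far the bond changes have come.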